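In `C[Si](C)(C)CO[C:5]([N:2](C)[SiH3:6])=[O:1]>>C[Si](C)(C)CO/[C:5](=[N:2]\C)[O:1][SiH3:6]`, N2 carries a methyl group and the silyl group, whose silicon Si6 bears three hydrogens; its third bond runs to C5. C5 is the carbonyl carbon, with O1 as its carbonyl oxygen and a further oxygen as its third neighbour. That further oxygen leads through a methylene group to a trimethylsilyl group, whose silicon bears no label. As drawn, from left to right, this step is a 1,3-shift of a silyl group from nitrogen to oxygen.

What is the molecule on each side? The reactant is a carbamate whose nitrogen N2 is bound to silicon. The product is an imidocarbonate: it has no carbonyl group, and C5 stands between N2 and two oxygens, one of them O1.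

Which bonds are new on the product side, and which are gone? Si6-O1 forms. Si6-N2 breaks. N2-C5 rises to a double bond, and C5-O1 drops to a single bond.

What surrounds N2 and O1 in the product? N2 has two neighbours, the methyl carbon and C5. O1 has two neighbours as well, C5 and Si6.

Each reaction energy is taken between the reactant and the product, each at its lowest located minimum; electronic energies in the gas phase are used throughout; only the level of the energy changes: the geometries are those of B3LYP-D3(BJ)/def2-SVP. The reaction energy of this step is 13.3 kcal/mol at B3LYP-D3(BJ)/def2-SVP, 12.1 kcal/mol at ωB97M-V/def2-TZVP; the shift is -1.2 kcal/mol.

For this class (198 counted steps), the median shift is -1.7 kcal/mol and eight of ten fall between -2.9 kcal/mol and -1.3 kcal/mol; this step, one of those counted, lies over that span.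

On a further step of the class, the reaction energy at ωB97M-V/def2-TZVP is estimated as the one at B3LYP-D3(BJ)/def2-SVP less 1.7 kcal/mol, with a margin of 1.2 kcal/mol (how far the span above reaches from its median); what the margin covers is the shift's spread among the counted steps, not the error of either level. Worked on this step, 13.3 kcal/mol less 1.7 kcal/mol makes 11.6 kcal/mol, against 12.1 kcal/mol at ωB97M-V/def2-TZVP, a gap of 0.5 kcal/mol, inside the margin; since the margin is the span's longer side, a step beyond the end nearer the median can still lie inside it.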